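`COC(=O)C[C@:8]12O[C@H:5]([CH:3]=[CH:9]1)[C:7](C(F)(F)F)=[C:6]2C(F)(F)F>>COC(=O)C[c:8]1o[cH:5][cH:3][cH:9]1.FC(F)(F)[C:7]#[C:6]C(F)(F)F`

`FC(F)(F)[C:7]1=[C:6](C(F)(F)F)[C@@:8]2(c3ccc(Br)cc3)O[C@@H:5]1[CH:3]=[CH:9]2>>FC(F)(F)[C:7]#[C:6]C(F)(F)F.Brc1ccc(-[c:8]2o[cH:5][cH:3][cH:9]2)cc1`

As drawn, from left to right, either reaction is a retro-Diels-Alder loss of an alkyne from a 7-oxanorbornadiene to a furan.

The single change between the two structures is the group on C8: the (methoxycarbonyl)methyl member carries there a methylene carbon joined to a methyl ester, and the 4-bromophenyl member a benzene ring with bromine para to the point of attachment. Everything else in the two reactants is drawn alike. Each is a bicycle, a six-membered carbon ring of C8, C9, C3, C5, C7 and C6 with an oxygen bridging the two bridgeheads C8 and C5. C5 bears a hydrogen, C3 and C9 are joined by a double bond, and C7 and C6 are joined by a double bond and each bear a trifluoromethyl group.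

Two bonds break in either reaction: C8-C6 and C5-C7. No bond forms between atoms that were unbonded. Among the atoms that stay joined, C8-C9 rises to a double bond, C3-C5 rises to a double bond, and C9-C3 drops to a single bond. C7-C6, drawn double in the reactant, is drawn triple in the product.

The varied group stands directly on C8, an atom whose bond to C6 breaks. The ester and the bromine stand beyond the linking carbon of that group. Each reaction gives two products: a furan, whose ring holds the oxygen, C8, C9, C3 and C5 and which keeps the varied group on C8, and the alkyne of C7 and C6, with a trifluoromethyl group on each carbon, which is common to both reactions.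

The kind of energy and the level stay the same throughout: electronic energy, at B3LYP-D3(BJ)/def2-SVP; for either member a barrier is the height above the reactant at its lowest located minimum; gaps of 1.0 kcal/mol or less are left uncalled; no structure is optimised anew in the solvent model: the geometries are the gas-phase ones.

The (methoxycarbonyl)methyl member comes to a barrier of 32.5 kcal/mol in the gas phase, the 4-bromophenyl member to one of 28.4 kcal/mol: the 4-bromophenyl member has the lower barrier, by 4.1 kcal/mol.

In a conductor-like polarizable continuum model of toluene the barrier is 32.6 kcal/mol for the (methoxycarbonyl)methyl member and 28.5 kcal/mol for the 4-bromophenyl member, a gap of 4.1 kcal/mol with the 4-bromophenyl member as the lower.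

Between the gas phase and the conductor-like model of toluene the two barriers move by +0.1 kcal/mol (the (methoxycarbonyl)methyl member) and +0.1 kcal/mol (the 4-bromophenyl member); the gap, the 4-bromophenyl member's barrier less the (methoxycarbonyl)methyl member's, stays at -4.1 kcal/mol: unchanged to the tenth.

For the 202 pairs counted in this class, which 157 reactions make up, the sizes of the moves have these medians: 0.1 kcal/mol for a barrier, 0.1 kcal/mol for a gap; for eight of ten gaps the move is 0.2 kcal/mol or less; where the gap is called in the gas phase, in 95 pairs, the order holds in the conductor-like model of toluene in 93, turns in none and is too close to call in 2; this pair is one of those counted.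

For a further pair of this class, the gap in the gas phase stands for the gap in the conductor-like model of toluene, give or take 0.2 kcal/mol in eight cases of ten; a barrier by itself moves by 0.1 kcal/mol in the median, no further than a gap (0.1 kcal/mol); none of these numbers says how accurate the continuum model is.

The gap of this pair moves by 0.0 kcal/mol, which lies within the 0.2 kcal/mol that covers eight cases of ten; the 4-bromophenyl member has the lower barrier in the gas phase and in the conductor-like model of toluene alike: the order holds.

How often such an estimate holds was counted on some computed cases of the class; for further cases it may hold less often.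

Outside that comparison, on the same geometries, the more reliable ωB97M-V/def2-TZVP gives gas-phase barriers of 38.2 kcal/mol for the (methoxycarbonyl)methyl member and 35.6 kcal/mol for the 4-bromophenyl member.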